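In the reaction as drawn, `C[C:5]1=[C:9](c2ccccc2F)[CH2:1][CH:2]=[CH:6][CH2:4]1>>C[c:5]1[c:9](-c2ccccc2F)[cH:1][cH:2][cH:6][cH:4]1.[H][H]`, the reacting atoms are C1 and C4, the two methylene carbons of the ring. C1 stands next to C9, which bears a phenyl ring with fluorine ortho to the ring junction, and next to the alkene carbon C2. C4 stands next to C5, which bears a methyl group, and next to the alkene carbon C6. As drawn, from left to right, this step is a loss of dihydrogen from a cyclohexa-1,4-diene to an arene. The reactant `C[C:5]1=[C:9](c2ccccc2F)[CH2:1][CH:2]=[CH:6][CH2:4]1` is a six-membered carbon ring with two drawn double bonds: C9-C5, which carries both substituents, and C6-C2, which carries hydrogens alone. On the product side stand two molecules: `C[c:5]1[cH:4][cH:6][cH:2][cH:1][c:9]1-c1ccccc1F`, in which the ring of the reactant is a benzene ring joined through C9 to the fluorinated phenyl ring, with the methyl group on the neighbouring C5, and `[H][H]`, dihydrogen. The bond H1-H4 is new on the product side, and the bonds H1-C1 and C4-H4 are gone. H1 comes from C1 and H4 from C4, and these two carbons share no bond in the reactant: C2 and C6 link them on one side, C9 and C5 on the other. In the new benzene ring, C1-C9, C1-C2, C5-C4 and C4-C6, all drawn single in the reactant, gain double-bond character. A reaction energy is the difference between the separate, relaxed molecules of the two sides; only the level of the energy changes: the geometries are those of B3LYP-D3(BJ)/def2-SVP; electronic energies in the gas phase are used throughout. At B3LYP-D3(BJ)/def2-SVP this step's reaction energy is -1.4 kcal/mol; at ωB97M-V/def2-TZVP it is 1.6 kcal/mol: the reaction energy shifts by +3.0 kcal/mol; the reaction energy's sign turns between the two levels. Within the class, over 117 counted steps, the shift has a median of +2.7 kcal/mol, eight of ten from +2.3 kcal/mol to +3.5 kcal/mol; among those counted, this step lies inside that span. On a further step of the class, the estimate of the reaction energy at ωB97M-V/def2-TZVP is the value at B3LYP-D3(BJ)/def2-SVP plus 2.7 kcal/mol, give or take 0.8 kcal/mol, that span's farthest reach from its median; the margin tells how well the one level can stand in for the other in this class, not how accurate either is. Applied to this step, the rule turns -1.4 kcal/mol into 1.3 kcal/mol (plus 2.7 kcal/mol), against 1.6 kcal/mol at ωB97M-V/def2-TZVP; the difference, 0.3 kcal/mol, is inside the margin.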